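Which bonds have to be made and broken in `C/[CH:9]=[C:2](C)\[CH:8]=[C:1](/N)O>>C[C@H:9]1[C:2](C)=[CH:8][C@@:1]1(N)O`, what is the barrier of this step in two kinds of calculation, and what does that say for a next step of its class? Sorted by what happens to the bonds, this step stands with steps that start from one molecule, from a public data set, recomputed alike, in which likewise a carbon-carbon bond forms, a carbon-carbon single bond becomes a double bond and two carbon-carbon double bonds become single bonds. The sorting looks at the changing bonds and at which of them share an atom, at nothing beyond in the molecule; the members hold up to 10 non-hydrogen atoms. C1-C9 forms, joining the two ends of the carbon chain of the open-chain conjugated diene, which runs C9, C2, C8, C1. No bond between these atoms breaks outright: C1-C8 drops to a single bond, C2-C8 rises to a double bond, and C2-C9 drops to a single bond. In the reactant, C1 carries an amino group and a hydroxy group. C8 bears one hydrogen. C2 carries a methyl group, and C9, at the other end of the chain, carries a methyl group and one hydrogen. The product is a cyclobutene, a four-membered carbon ring made up of C1, C8, C2 and C9, with its one double bond at C2-C8. C1 is now a saturated ring carbon bearing the amino and hydroxy groups, and C9 a saturated ring carbon bearing the methyl group and a hydrogen; the drawing gives both a defined configuration. Electronic energies in the gas phase, barriers from the minimum at the reactant end of the path; both levels on geometries from B3LYP-D3(BJ)/def2-SVP. The barrier of this step: 49.9 kcal/mol at M06-2X/def2-TZVP; 47.7 kcal/mol at ωB97M-V/def2-TZVP; the move, -2.2 kcal/mol. Over 388 steps of the class, computed alike, that change has a median of -1.5 kcal/mol; its middle eight tenths run from -1.9 kcal/mol to -1.1 kcal/mol: this step lies under the lower end of that span. What to allow for on a next step of this class computed alike: 0.4 kcal/mol around the barrier at M06-2X/def2-TZVP with the class's median added, as in eight of ten or more of these steps. With nothing added this step's barrier at M06-2X/def2-TZVP lies 2.2 kcal/mol from the one at ωB97M-V/def2-TZVP; the class's median brings it to 48.4 kcal/mol, which is 0.7 kcal/mol off: outside the allowance. This step is one of the 388 steps counted.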